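Start with what sits at the reacting atoms in the drawing: `N#CC[N:1]=[N+:5]=[N-:4].CC[C:6]#[C:2]C>>CC[c:6]1[n:4][n:5][n:1](CC#N)[c:2]1C`. The step drawn here, read from left to right, is a 1,3-dipolar cycloaddition of an azide to an alkyne.

On the azide side, `N#CC[N:1]=[N+:5]=[N-:4]`, N1 is the substituted end of the azide. It carries a methylene group, and that methylene carries a cyano group. N5 is the middle nitrogen, with the formal plus charge and no substituent. N4 is the terminal nitrogen, with the formal minus charge and nothing else attached. On the other side, `C[C:2]#[C:6]CC` is an internal alkyne with a different alkyl group at each end: C2 carries a methyl group and C6 carries an ethyl group. Neither alkyne carbon has a hydrogen on it. The cyano group stands one carbon away from N1, and its carbon-nitrogen triple bond is drawn unchanged in the product.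

Two new bonds join the molecules. N1-C2 forms between the substituted end of the azide and the alkyne carbon with the methyl group. N4-C6 forms between the terminal nitrogen and the alkyne carbon with the ethyl group. No bond is drawn as breaking. The drawing has N5-N4 as a double bond in the azide and C2-C6 as a triple bond in the alkyne, and both appear in the product as bonds of the new ring. That product, `CC[c:6]1[n:4][n:5][n:1](CC#N)[c:2]1C`, has a five-membered ring of three nitrogens and two carbons. In it N1 bears the cyanomethyl group, C2 the methyl group and C6 the ethyl group, while N4 and N5 bear no substituent.

Geometries from B3LYP-D3(BJ)/def2-SVP; on them electronic energies in the gas phase, barriers from the separated molecules. -6.4 kcal/mol: by so much this step's barrier moves from B3LYP/def2-SVP, 20.1 kcal/mol, to B3LYP-D3(BJ)/def2-SVP, 13.7 kcal/mol. That move has a median of -6.6 kcal/mol in its class (131 steps computed alike) and runs from -8.0 kcal/mol to -5.2 kcal/mol in eight of ten: this step lies inside that span. A next step of this class computed alike: its barrier at B3LYP/def2-SVP plus the class's median, give or take 1.4 kcal/mol, is what to expect at B3LYP-D3(BJ)/def2-SVP: it held in eight of ten or more of these steps. On this step itself 20.1 kcal/mol with the median added gives 13.5 kcal/mol, 0.2 kcal/mol from the 13.7 kcal/mol at B3LYP-D3(BJ)/def2-SVP: within that allowance; without the median added the miss is 6.4 kcal/mol; this step is itself among the 131 steps counted.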